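`C/[C:9]([CH3:8])=[CH:3]/[CH:1]=[N:6]/c1ccc(Br)cc1`

C8 is a methyl carbon on C9, which carries a second methyl group and is double-bonded to C3. C3 is joined to the imine carbon C1, and the imine nitrogen N6 bears a bromophenyl group. The step as drawn is `C/[C:9]([CH3:8])=[CH:3]/[CH:1]=[N:6]/c1ccc(Br)cc1>>C[C:9](=[CH2:8])/[CH:3]=[CH:1]\[NH:6]c1ccc(Br)cc1`. As drawn, from left to right, this step is a [1,5] sigmatropic shift of hydrogen from a methyl group, cis to the imine carbon and facing the lone pair of nitrogen, to the nitrogen of a 1-azadiene, giving a dienamine. H8 is the hydrogen that moves: H8-C8 breaks and H8-N6 forms. C8-C9 rises to a double bond, C3-C1 rises to a double bond, C9-C3 drops to a single bond and C1-N6 drops to a single bond.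

The forecaster reasoned that H8 would have to sit partway between C8 and N6. It reasoned that the chain would have to fold into a ring at some cost. The forecaster thought that the lone pair on N6 would accept the hydrogen well and that the polarised carbon-nitrogen double bond would give it some protic character. The bromophenyl group was thought to counteract this a bit by making the nitrogen less basic. The forecaster concluded that nitrogen as the acceptor would ease the climb only a little. The forecaster argued that the step would give up the strong carbon-nitrogen double bond and the substitution of the alkene. It expected conjugation of the nitrogen lone pair with the aryl ring and the diene to offset some of that. The forecaster concluded that the product would lie above the reactant.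

The setting, unless another is named: electronic energy, ωB97M-V/def2-TZVP//B3LYP-D3(BJ)/def2-SVP, the gas phase, with a barrier measured from the reactant at its lowest located minimum. The calculation finds a barrier of 29.1 kcal/mol in electronic energy above the reactant at its lowest located minimum at ωB97M-V/def2-TZVP//B3LYP-D3(BJ)/def2-SVP in the gas phase. On the height of this climb, the blind forecast of 34.0 kcal/mol for the barrier in electronic energy above the reactant at its lowest located minimum at ωB97M-V/def2-TZVP//B3LYP-D3(BJ)/def2-SVP in the gas phase turned out 4.9 kcal/mol too high.

Zero-point vibration comes next, with a barrier of 26.3 kcal/mol in electronic energy with zero-point energy above the reactant at its lowest located minimum at ωB97M-V/def2-TZVP//B3LYP-D3(BJ)/def2-SVP in the gas phase. Enthalpy stands at a barrier of 25.7 kcal/mol in enthalpy above the reactant at its lowest located minimum at ωB97M-V/def2-TZVP//B3LYP-D3(BJ)/def2-SVP in the gas phase. The free energy of activation is the difference in free energy between the transition state and the reactant. The harmonic treatment yields a barrier of 27.1 kcal/mol in free energy (harmonic, 1 atm) above the reactant at its lowest located minimum at ωB97M-V/def2-TZVP//B3LYP-D3(BJ)/def2-SVP in the gas phase. Treating the low modes after Grimme yields a barrier of 26.9 kcal/mol in free energy (low modes after Grimme, 1 atm) above the reactant at its lowest located minimum at ωB97M-V/def2-TZVP//B3LYP-D3(BJ)/def2-SVP in the gas phase. A change of standard state then gives a barrier of 26.9 kcal/mol in free energy (low modes after Grimme, 1 M) above the reactant at its lowest located minimum at ωB97M-V/def2-TZVP//B3LYP-D3(BJ)/def2-SVP in the gas phase. Going from electronic energy to free energy (low modes after Grimme, 1 M) at B3LYP-D3(BJ)/def2-SVP in the gas phase lowers the barrier, counted from the reactant at its lowest located minimum, by 2.2 kcal/mol.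

The starting point of the count is a further choice, and the path itself supplies a barrier of 29.1 kcal/mol in electronic energy above the minimum at the reactant end of the path at ωB97M-V/def2-TZVP//B3LYP-D3(BJ)/def2-SVP in the gas phase.

The step ends with a reaction energy of 2.5 kcal/mol in electronic energy between the reactant and the product, each at its lowest located minimum at ωB97M-V/def2-TZVP//B3LYP-D3(BJ)/def2-SVP in the gas phase. The blind forecast of 6.0 kcal/mol for the reaction energy in electronic energy between the reactant and the product, each at its lowest located minimum at ωB97M-V/def2-TZVP//B3LYP-D3(BJ)/def2-SVP in the gas phase turned out 3.5 kcal/mol too high. The path has a reaction energy of 2.5 kcal/mol in electronic energy between the minima at the two ends of the path at ωB97M-V/def2-TZVP//B3LYP-D3(BJ)/def2-SVP in the gas phase. The path also has a reaction energy of 1.8 kcal/mol in electronic energy between the minima at the two ends of the path at B3LYP-D3(BJ)/def2-SVP in the gas phase.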